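A forecaster who sees only the drawn structures could read which atoms are joined and which bonds change, but could see no number of the calculation. The reaction as drawn is `C=[C:3]1[O:8][C:7](=O)[C@@:2]1(C)c1ccncc1>>C=[C:3]=[C:2](C)c1ccncc1.O=[C:7]=[O:8]`. The step drawn here, read from left to right, is a loss of carbon dioxide from a 4-alkylidene beta-lactone to an allene. The reactant `C=[C:3]1[O:8][C:7](=O)[C@@:2]1(C)c1ccncc1` holds a four-membered ring of C2, C3, O8 and C7. O8 joins C7 to C3, so the ring holds an ester linkage. C3 carries the exocyclic methylene group, C7 carries the carbonyl oxygen, and C2 carries a methyl group and a pyridyl ring. Two bonds break, C2-C7 and O8-C3. The products are the allene `C=[C:3]=[C:2](C)c1ccncc1` and carbon dioxide `O=[C:7]=[O:8]`. The methyl group and the pyridyl ring stay on C2 in the allene, and the methylene group stays on C3. In the allene C2-C3 rises to a double bond, and in carbon dioxide C7-O8 rises to a double bond.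

From these structures the forecaster reasoned toward the look of the transition state. Breaking C2-C7 should place negative charge on C2, and the pyridyl ring should delocalize that charge well. The forecaster argued that the C7 end should be stabilised by its oxygen. Positive character on C3 would be poorly stabilised at a vinyl-type carbon bound to the methylene group. The forecaster concluded that C2-C7 should be the bond stretched further at the transition state, and that O8-C3 should lengthen less from its ester value. For the height of the climb, two sigma bonds would have to break while the pi systems of the allene and carbon dioxide would develop only late. The forecaster thought that this cost should set the barrier, and that stabilisation by the pyridyl group should reduce it somewhat. The forecaster pictured both bonds as partly broken at the transition state, which should then lie near the middle of the path.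

The calculation opens with the energy of the step. Unless something else is named, an energy here is an electronic energy with zero-point energy at ωB97M-V/def2-TZVP on geometries from B3LYP-D3(BJ)/def2-SVP in the gas phase, and a barrier is counted from the minimum at the reactant end of the path. With the saddle point and the minima on both sides kept as optimised at B3LYP-D3(BJ)/def2-SVP, the barrier in electronic energy with zero-point energy above the minimum at the reactant end of the path in the gas phase comes to 43.4 kcal/mol at B3LYP-D3(BJ)/def2-SVP, 42.6 kcal/mol at B3LYP-D3(BJ)/6-31G(d), 47.0 kcal/mol at ωB97X-D/6-311+G(d,p), 50.6 kcal/mol at ωB97X-D/def2-SVP and 47.0 kcal/mol at ωB97M-V/def2-TZVP. The blind forecast of 37.0 kcal/mol for the barrier in electronic energy with zero-point energy above the minimum at the reactant end of the path at ωB97M-V/def2-TZVP//B3LYP-D3(BJ)/def2-SVP in the gas phase was 10.0 kcal/mol too low. The overall balance of the step is a -7.9 kcal/mol reaction energy in electronic energy with zero-point energy between the minima at the two ends of the path at ωB97M-V/def2-TZVP//B3LYP-D3(BJ)/def2-SVP in the gas phase. A continuum medium enters as a correction to the climb. Going from the gas phase to a conductor-like polarizable continuum model of toluene at B3LYP-D3(BJ)/def2-SVP, in electronic energy, lowers the barrier, counted from the reactant at its lowest located minimum, by 1.2 kcal/mol. Going from the gas phase to a conductor-like polarizable continuum model of acetonitrile at B3LYP-D3(BJ)/def2-SVP, in electronic energy, lowers the barrier, counted from the reactant at its lowest located minimum, by 2.4 kcal/mol.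

The geometry comes next, beginning with the carbon-carbon ring bond. The optimised structures have a C2-C7 distance of 1.55 Å at the reactant end of the path and a C2-C7 distance of 1.85 Å at the transition state. The forecast of 2.15 Å for C2-C7 was 0.30 Å too long. For the carbon-oxygen ring bond, the same two points of the path carry an O8-C3 distance of 1.41 Å at the reactant end of the path and an O8-C3 distance of 2.05 Å at the transition state. The forecast of 1.85 Å for O8-C3 was 0.20 Å too short. The saddle point has a single imaginary frequency of 839i cm-1. Of the stretching of the two breaking bonds in the imaginary mode, C2-C7 makes up 59%, and of the stretching of the two breaking bonds in the imaginary mode, O8-C3 makes up 41%.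

How far have the bonds come at that point? The charges are IAO charges and the bond orders are of Wiberg's kind, in the IAO basis, at B3LYP-D3(BJ)/def2-SVP. The bond order of C2-C7 at the transition state, 0.47, is larger than that of O8-C3, 0.25. On the way to the allene and carbon dioxide, the same point has a C2-C3 bond order of 1.24 at the transition state and a C7-O8 bond order of 1.46. C2-C7 stands at 49% of its change in bond order, and O8-C3 stands at 74% of its change in bond order. The two breaking bonds have made 61% of their change in bond order on average. Along the path the bonds change in one stage. At the transition state, C2-C7 is less advanced than O8-C3. The blind forecast that the transition state would be central does not hold: this is a late transition state.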